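The bonds at issue in `O=[N+]([O-])c1ccc([CH:1]=[O+:6][BH3-:9])cc1>>O=[N+]([O-])c1ccc([CH2:1][O:6][BH2:9])cc1` are two: H9-C1 forms and B9-H9 breaks. The step drawn here, read from left to right, is a hydride shift from boron to carbon in the Lewis adduct of a borane and a carbonyl compound.

Consider the left-hand structure. C1 is attached to a benzene ring, carries one hydrogen and is doubly bonded to O6. The ring has a nitro group at the position para to C1. O6 bears a formal positive charge and links C1 to B9, which bears a formal negative charge and three hydrogens, H9 among them. On the right-hand side, both formal charges are gone, C1-O6 drops to a single bond, C1 carries two hydrogens and B9 carries two. B9 and C1 are both bonded to O6, so H9 moves between two neighbours of the same oxygen atom.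

Where does H9 stand when the system crosses the saddle point? The path opens with B9-H9 at 1.22 Å at the reactant end of the path. Next come lengths of 2.04 Å for H9-C1 and 1.25 Å for B9-H9 at the transition state, and the path closes with H9-C1 at 1.10 Å at the product end of the path.

Lengths alone leave the bonding open. The bond orders are of Wiberg's kind, in the IAO basis and the charges are IAO charges, at B3LYP-D3(BJ)/def2-SVP. How far has each of the two bonds changed at the saddle point? The calculation finds H9-C1 with a bond order of 0.08 at the transition state and B9-H9 with a bond order of 0.84. As a share of the whole change, H9-C1 has covered 8% of the way to its product bond order, and B9-H9 has covered 14% of the way to its product bond order. What of the two bonds to O6, the one drawn double and the one drawn single? The computed structure has C1-O6 with a bond order of 1.45 and B9-O6 with a bond order of 0.58.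

Where between reactant and product does this point lie, and does the path break into separate stages? On average the two forming and breaking bonds stand at 11% of their change in bond order, with a synchronicity of 0.74 at the transition state. This is an early transition state. Along the path the bonds change in one stage.

What charge do the migrating hydrogen and the receiving carbon carry on the way to the saddle point? For the hydrogen, the path opens with a charge of -0.05 e on H9 at the reactant end of the path and continues to a charge of -0.01 e on H9 at the transition state. For the carbon, it opens with a charge of 0.25 e on C1 at the reactant end of the path and continues to a charge of 0.29 e on C1 at the transition state.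

That leaves the energy: how high is the barrier, and where does the step end? For the energies, what follows is electronic energy at ωB97X-D/def2-SVP on geometries from B3LYP-D3(BJ)/def2-SVP in the gas phase wherever nothing else is named, with each barrier counted from the reactant at its lowest located minimum. Across the levels applied, with the saddle point and the minima on both sides kept as optimised at B3LYP-D3(BJ)/def2-SVP, the barrier in electronic energy above the reactant at its lowest located minimum in the gas phase comes to 15.3 kcal/mol at B3LYP-D3(BJ)/def2-SVP, 13.5 kcal/mol at M06-2X/def2-TZVP, 13.5 kcal/mol at ωB97X-D/6-311+G(d,p), 13.7 kcal/mol at ωB97X-D/def2-TZVP and 14.6 kcal/mol at ωB97X-D/def2-SVP. A continuum treatment of the surroundings enters as well: going from the gas phase to the SMD (solvation model based on density) continuum model of acetonitrile at B3LYP-D3(BJ)/def2-SVP, in electronic energy, raises the barrier, counted from the reactant at its lowest located minimum, by 3.6 kcal/mol. At the far end of the step, the calculation arrives at a reaction energy of -38.3 kcal/mol in electronic energy between the separate, relaxed molecules of the two sides at ωB97X-D/def2-SVP//B3LYP-D3(BJ)/def2-SVP in the gas phase.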